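In `Cl[C:7](CCCC/[CH:1]=[CH:6]/[CH:3]=[CH2:8])=[CH2:2]>>Cl[C@@:7]12CCCC[C@H:1]1[CH:6]=[CH:3][CH2:8][CH2:2]2`, C7 carries a chlorine atom and a four-carbon chain, and its double-bond partner C2 is a bare methylene end. The other end of the chain stands on C1, which belongs with C6, C3 and C8 to a conjugated run of four carbons, and C8 closes that run as a methylene end. The step drawn here, read from left to right, is an intramolecular Diels-Alder reaction. C8-C2 forms and C1-C7 forms in the same step. C3-C6 rises to a double bond, while C8-C3, C6-C1 and C2-C7 each drop to a single bond. The product `Cl[C@]12CCC=C[C@@H]1CCCC2` has two six-membered rings that share one bond, with the chlorine on a fusion carbon. At the saddle point the ring fusion is trans.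

The forecaster reasoned that neither partner was activated. It reasoned that the chlorine would be at best a weak perturbation. The forecaster thought the four-carbon tether long enough for the two partners to lie roughly parallel. It argued that the tether would lower the entropic cost and would leave the electronic barrier much the same. The forecaster expected a barrier somewhat above that of a simple unactivated cycloaddition. That barrier was expected to include the cost of bringing the extended reactant into its reactive arrangement. The forecaster reasoned that converting two pi bonds into two sigma bonds should give a large driving force. It expected the chlorinated quaternary fusion carbon to reduce that driving force somewhat.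

For the energies of this path, the level is ωB97M-V/def2-TZVP//B3LYP-D3(BJ)/def2-SVP in the gas phase, the energies are given in electronic energy and a barrier is counted from the reactant at its lowest located minimum, unless something else is named. The calculation finds a barrier that comes to 28.1 kcal/mol in electronic energy above the reactant at its lowest located minimum at ωB97M-V/def2-TZVP//B3LYP-D3(BJ)/def2-SVP in the gas phase. The blind forecast of 28.5 kcal/mol for the barrier in electronic energy above the reactant at its lowest located minimum at ωB97M-V/def2-TZVP//B3LYP-D3(BJ)/def2-SVP in the gas phase came out 0.4 kcal/mol too high, which counts as a hit. Counting zero-point energy leads to a barrier that comes to 29.0 kcal/mol in electronic energy with zero-point energy above the reactant at its lowest located minimum at ωB97M-V/def2-TZVP//B3LYP-D3(BJ)/def2-SVP in the gas phase. The enthalpy comes next, with a barrier that comes to 27.5 kcal/mol in enthalpy above the reactant at its lowest located minimum at ωB97M-V/def2-TZVP//B3LYP-D3(BJ)/def2-SVP in the gas phase. Free energy brings a barrier that comes to 33.1 kcal/mol in free energy (harmonic, 1 atm) above the reactant at its lowest located minimum at ωB97M-V/def2-TZVP//B3LYP-D3(BJ)/def2-SVP in the gas phase. The treatment of low modes after Grimme places each vibration's entropy between that of a harmonic oscillator and that of a free rotor, closer to the rotor the softer the vibration, while zero-point energy and enthalpy stay harmonic. This treatment yields a barrier that comes to 31.4 kcal/mol in free energy (low modes after Grimme, 1 atm) above the reactant at its lowest located minimum at ωB97M-V/def2-TZVP//B3LYP-D3(BJ)/def2-SVP in the gas phase. With the standard state changed, the harmonic treatment has a barrier that comes to 33.1 kcal/mol in free energy (harmonic, 1 M) above the reactant at its lowest located minimum at ωB97M-V/def2-TZVP//B3LYP-D3(BJ)/def2-SVP in the gas phase. The treatment of low modes then has a barrier that comes to 31.4 kcal/mol in free energy (low modes after Grimme, 1 M) above the reactant at its lowest located minimum at ωB97M-V/def2-TZVP//B3LYP-D3(BJ)/def2-SVP in the gas phase.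

The step ends with a reaction energy of -49.4 kcal/mol in electronic energy between the minima at the two ends of the path at ωB97M-V/def2-TZVP//B3LYP-D3(BJ)/def2-SVP in the gas phase. The path also shows a reaction energy of -47.0 kcal/mol in electronic energy between the minima at the two ends of the path at B3LYP-D3(BJ)/def2-SVP in the gas phase. The calculation also gives a reaction energy of -44.1 kcal/mol in electronic energy between the reactant and the product, each at its lowest located minimum at ωB97M-V/def2-TZVP//B3LYP-D3(BJ)/def2-SVP in the gas phase. The blind forecast of -37.0 kcal/mol for the reaction energy in electronic energy between the reactant and the product, each at its lowest located minimum at ωB97M-V/def2-TZVP//B3LYP-D3(BJ)/def2-SVP in the gas phase came out 7.1 kcal/mol too high.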